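Notes to self on what "the barrier" of one saddle point means. The drawing first: `C1COC([C:6](=[CH2:9])[CH2:2][N:3]=[N+:5]=[N-:4])O1>>C1COC([C:6]([CH2:9][N:4]=[N+:5]=[N-:3])=[CH2:2])O1`. C2 is a methylene that carries the azide through N3, and the azide chain runs N3, N5, N4, with the formal positive charge on N5 and the formal negative charge on N4. C2 is bonded to C6, and C6 is doubly bonded to the terminal methylene C9. The third substituent on C6 is a ring carbon bonded to two oxygens. That ring has five members, two of them oxygen, and it looks the same on both sides of the arrow. Reading across, N4-C9 forms and N3-C2 breaks. C2-C6 rises to a double bond and C6-C9 drops to a single bond. The azide now hangs on C9 through N4, with the formal negative charge on N3.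

As drawn, from left to right, this step is a [3,3]-sigmatropic shift of an allylic azide (Winstein rearrangement). The molecules on the two sides of this step are the same, though atoms have changed places: the step is degenerate.

What is open? How high is the saddle point above the reactant, how does that number move with the kind of energy I quote, and what does the reaction energy come to?

One convention for everything here: unless something else is named, barriers are counted from the reactant at its lowest located minimum and given in electronic energy, in the gas phase, at ωB97M-V/def2-TZVP//B3LYP-D3(BJ)/def2-SVP. Bare electronic energy is the starting rung, and the step faces a barrier of 28.0 kcal/mol at ωB97M-V/def2-TZVP//B3LYP-D3(BJ)/def2-SVP in the gas phase, in electronic energy, above the reactant at its lowest located minimum. With zero-point energy included, the calculation has a barrier of 26.8 kcal/mol at ωB97M-V/def2-TZVP//B3LYP-D3(BJ)/def2-SVP in the gas phase, in electronic energy with zero-point energy, above the reactant at its lowest located minimum. Beside it, at B3LYP-D3(BJ)/def2-SVP in the gas phase, electronic energy with zero-point energy in place of electronic energy lowers the barrier, counted from the reactant at its lowest located minimum, by 1.2 kcal/mol.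

The enthalpy of activation is the enthalpy of the saddle point minus the enthalpy of the reactant, with zero-point and thermal energy included in each. In enthalpy the step comes out at a barrier of 26.4 kcal/mol at ωB97M-V/def2-TZVP//B3LYP-D3(BJ)/def2-SVP in the gas phase, in enthalpy, above the reactant at its lowest located minimum. Beside that, at B3LYP-D3(BJ)/def2-SVP in the gas phase, enthalpy in place of electronic energy lowers the barrier, counted from the reactant at its lowest located minimum, by 1.6 kcal/mol.

Free energy is the next rung, and the harmonic treatment gives a barrier of 27.7 kcal/mol at ωB97M-V/def2-TZVP//B3LYP-D3(BJ)/def2-SVP in the gas phase, in free energy (harmonic, 1 atm), above the reactant at its lowest located minimum. Treating the low modes after Grimme gives a barrier of 27.5 kcal/mol at ωB97M-V/def2-TZVP//B3LYP-D3(BJ)/def2-SVP in the gas phase, in free energy (low modes after Grimme, 1 atm), above the reactant at its lowest located minimum.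

The standard state is the last rung. With harmonic modes, the molar standard state gives a barrier of 27.7 kcal/mol at ωB97M-V/def2-TZVP//B3LYP-D3(BJ)/def2-SVP in the gas phase, in free energy (harmonic, 1 M), above the reactant at its lowest located minimum. With the low modes after Grimme, that standard state gives a barrier of 27.5 kcal/mol at ωB97M-V/def2-TZVP//B3LYP-D3(BJ)/def2-SVP in the gas phase, in free energy (low modes after Grimme, 1 M), above the reactant at its lowest located minimum.

Now to where the step leads. The path has a 0.0 kcal/mol reaction energy at ωB97M-V/def2-TZVP//B3LYP-D3(BJ)/def2-SVP in the gas phase, in electronic energy, between the minima at the two ends of the path. The step has a 0.0 kcal/mol reaction energy at B3LYP-D3(BJ)/def2-SVP in the gas phase, in electronic energy, between the minima at the two ends of the path.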